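The forecaster pictured a shift of the ethynyl group from one ring carbon to its neighbour. The starting material is `C#Cc1cn[nH]c1`, written with labels as `C#[C:5][c:3]1c[nH:8][n:1][cH:9]1`, and the drawn product is `C#[C:5][C@H:9]1[N-:1][NH:8]C=[C+:3]1`. The alkynyl carbon C5 is joined to the ring carbon C3 at the start. At the end it is joined to the neighbouring ring carbon C9. C5-C3 breaks and C5-C9 forms, and the three reacting atoms make a ring of three at the transition state.

What would the passage look like? The forecaster reasoned that C5 would have to cross a bridged arrangement with partial bonds to both ring carbons.

What does the product cost? As drawn, C9 has become a saturated stereocentre, C3 bears a formal positive charge and N1 a formal negative charge. The forecaster judged that such a charge-separated isomer without its ring sextet would be costly in the gas phase. The forecaster argued that an ethynyl group should be a poor migrating group, and it reasoned that its linear carbon could give the bridge only weak support. The forecaster thought that donation from N8 toward C3 might soften the endpoint somewhat. It expected a barrier set essentially by the cost of reaching the product.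

Where on the path would the saddle point stand? The forecaster inferred that the transition state should be late and close to the product in shape. It expected the bridge to be lopsided, with the new C5-C9 contact already fairly short, and it guessed that the old C5-C3 contact would be clearly stretched.

Now the geometry from the calculation. The bond that has to go starts as C5-C3 measuring 1.42 Å at the reactant end of the path. The saddle point shows lengths of 1.52 Å for C5-C9 and 1.86 Å for C5-C3 at the transition state. The new bond ends as C5-C9 measuring 1.46 Å at the product end of the path.

How far have the two bonds come at that point? A word on the terms: by bond order is meant the Wiberg bond order in the IAO basis, by charge the IAO charge, at B3LYP-D3(BJ)/def2-SVP. The calculation gives C5-C9 with a bond order of 0.85 at the transition state and C5-C3 with a bond order of 0.38. In terms of progress, C5-C9 has made 82% of its change in bond order, while C5-C3 has made 67% of its change in bond order. As for the sequence, along the path C5-C3 lags behind C5-C9, and along the path the bonds change in one stage.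

Do the neighbouring ring bonds take part? The calculation finds N1-C9 with a bond order of 1.07 at the transition state and N8-N1 with a bond order of 1.43.

What of the charge on the carbon that is being left? The calculation puts a charge of -0.09 e on C3 at the reactant end of the path. At the saddle point it puts a charge of -0.27 e on C3 at the transition state.

How high is the climb? On the convention: what follows is electronic energy at ωB97M-V/def2-TZVP on geometries from B3LYP-D3(BJ)/def2-SVP in the gas phase wherever nothing else is named, with each barrier counted from the minimum at the reactant end of the path. The calculation gives a 103.1 kcal/mol barrier in electronic energy above the minimum at the reactant end of the path at ωB97M-V/def2-TZVP//B3LYP-D3(BJ)/def2-SVP in the gas phase. For the whole step it gives a reaction energy of 90.4 kcal/mol in electronic energy between the minima at the two ends of the path at ωB97M-V/def2-TZVP//B3LYP-D3(BJ)/def2-SVP in the gas phase. Across the functionals, the same saddle point gives a barrier in electronic energy above the minimum at the reactant end of the path in the gas phase of 104.8 kcal/mol at B3LYP-D3(BJ)/def2-SVP, 104.0 kcal/mol at M06-2X/def2-TZVP and 103.1 kcal/mol at ωB97M-V/def2-TZVP.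

What became of the guesses, one at a time? On the height: the blind forecast of 82.0 kcal/mol for the barrier in electronic energy above the minimum at the reactant end of the path at ωB97M-V/def2-TZVP//B3LYP-D3(BJ)/def2-SVP in the gas phase came out 21.1 kcal/mol too low.

On the place of the saddle point: the blind forecast that the transition state would be late holds: the saddle point is late.

On the new bond: the blind forecast of 1.72 Å for C5-C9 at the transition state came out 0.20 Å too long.

On the old bond: the forecast of 2.10 Å for C5-C3 came out 0.24 Å too long.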